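Let us begin with what the forecaster has on the board and what it lacks. It has the two drawn structures, the list of bonds that change, and the method; it has no energy, no distance and no bond order from any calculation.

The reactant `N[c:6]1[nH][c:2](=O)[o:9][cH:8]1` is a five-membered ring. C2 carries the exocyclic carbonyl oxygen and is joined to the ring nitrogen and to O9. C6 carries the amino group and is joined to that same nitrogen and to C8. The product `N[C@:6]1([CH:8]=[O:9])N[C:2]1=O` is a three-membered ring of C6, the nitrogen and C2, with a formyl group made of C8 and O9 hanging on C6. Reading one drawing against the other, C6-C2 forms and O9-C2 breaks. The reacting atoms C2, C6, C8 and O9 make a ring of four at the transition state.

Now the forecaster's line of thought. The forecaster pictured C2 migrating from O9 to C6 in a single event. The forecaster argued that the reactant would have to give up the sharing of electron density among the ring oxygen, the carbonyl and the ring nitrogen. It reasoned that the small-ring product should be a costly place to arrive at, with its nitrogen poorly conjugated. The forecaster thought that the amino group and the emerging formyl group would do little to ease the cost. On this reasoning it expected a very costly step. The forecaster inferred that the price of the small ring would be felt only near the end of the path, so that the transition state should look like the product. It therefore expected a forming bond already fairly short and a breaking bond well stretched.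

We turn to the geometry of the saddle point. The calculation gives lengths of 2.24 Å for C6-C2 and 2.44 Å for O9-C2 at the transition state. For reference, it gives O9-C2 at 1.37 Å at the reactant end of the path and C6-C2 at 1.51 Å at the product end of the path.

How far along is each bond? A word on terms: by bond order is meant the Wiberg bond order in the IAO basis, by charge the IAO charge. The calculation finds that O9-C2 has made 92% of its change in bond order at the transition state, while C6-C2 has made 14% of its change in bond order. As for the pair, the two forming and breaking bonds have made 53% of their change in bond order on average. On the sequence, along the path O9-C2 changes before C6-C2, and the path runs in one stage.

Where does the charge sit meanwhile? On the departing oxygen the calculation gives a charge of -0.30 e on O9 at the reactant end of the path and a charge of -0.53 e on O9 at the transition state.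

Now the energies, and our convention for them: barriers are counted from the minimum at the reactant end of the path; unless something else is named they are given in electronic energy, in the gas phase, at B3LYP-D3(BJ)/def2-SVP. The calculation gives a barrier of 63.0 kcal/mol in electronic energy above the minimum at the reactant end of the path at B3LYP-D3(BJ)/def2-SVP in the gas phase. For the step as a whole it gives a reaction energy of 44.1 kcal/mol in electronic energy between the minima at the two ends of the path at B3LYP-D3(BJ)/def2-SVP in the gas phase.

We go through the guesses one at a time. On the height of the climb, the blind forecast of 55.0 kcal/mol for the barrier in electronic energy above the minimum at the reactant end of the path at B3LYP-D3(BJ)/def2-SVP in the gas phase came out 8.0 kcal/mol too low. On the new bond, the blind forecast of 1.85 Å for C6-C2 at the transition state came out 0.39 Å too short. On the bond to oxygen, the forecast of 1.95 Å for O9-C2 came out 0.49 Å too short. On the place of the saddle point along the path, the blind forecast that the transition state would be late does not hold: the saddle point is central.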